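`CCC[C:7](/[CH:3]=[CH:6]\[CH3:1])=[O:5]>>CCC/[C:7](=[CH:3]/[CH:6]=[CH2:1])[OH:5]`

`O=[N+]([O-])c1ccc([C:7](/[CH:3]=[CH:6]\[CH3:1])=[O:5])cc1>>O=[N+]([O-])c1ccc(/[C:7](=[CH:3]/[CH:6]=[CH2:1])[OH:5])cc1`

The two reactions drawn here belong to one class: read from left to right, each is a [1,5] sigmatropic shift of hydrogen from a methyl group, cis to the carbonyl group, to the oxygen of an enone or enal, giving a dienol.

The single change between the two structures is the group on C7: a propyl chain in the propyl member, a 4-nitrophenyl ring in the 4-nitrophenyl member. The rest of the drawn reactants is shared. Each is a ketone whose carbonyl carbon C7 carries O5 by a double bond and is joined to C3; C3 is double-bonded to C6, and C6 bears the methyl carbon C1, drawn cis to the carbonyl group. In the propyl member a straight saturated chain is attached to C7 through its end carbon. In the 4-nitrophenyl member C7 is attached to a benzene ring, and the nitro group stands on the ring carbon opposite the point of attachment. In both members H1-C1 breaks and H1-O5 forms. Along the atoms between C1 and O5, C1-C6 rises to a double bond, C6-C3 drops to a single bond, C3-C7 rises to a double bond and C7-O5 drops to a single bond. The changed group stands on C7, an end of C3-C7 and of C7-O5 and the neighbour of O5; its own bond to C7 neither forms nor breaks. The products are dienols, with a hydroxyl group on C7 and C1 as a methylene end.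

The kind of energy and the level stay the same throughout: electronic energy, at B3LYP-D3(BJ)/def2-SVP; gaps of 1.0 kcal/mol or less are left uncalled; either member's barrier starts from the reactant at its lowest located minimum; the geometries come from the gas phase for both media.

The propyl member comes to a barrier of 29.1 kcal/mol in the gas phase, the 4-nitrophenyl member to one of 26.9 kcal/mol; the gap is 2.2 kcal/mol, and the lower barrier is the 4-nitrophenyl member's.

In a conductor-like polarizable continuum model of acetonitrile the barrier is 30.1 kcal/mol for the propyl member and 27.7 kcal/mol for the 4-nitrophenyl member; the gap is 2.4 kcal/mol, and the lower barrier is the 4-nitrophenyl member's.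

Set against the gas phase, the conductor-like model of acetonitrile moves the propyl member's barrier by +1.0 kcal/mol and the 4-nitrophenyl member's by +0.8 kcal/mol; the gap, the 4-nitrophenyl member's barrier less the propyl member's, goes from -2.2 kcal/mol to -2.4 kcal/mol: a move of 0.2 kcal/mol.

Across 148 counted pairs of 120 reactions in this class, a gap moves by 0.2 kcal/mol in the median where a barrier moves by 1.1 kcal/mol (sizes alone), and by 0.4 kcal/mol or less in eight pairs of ten; taken over the 54 pairs whose gap is called in the gas phase: the same order in the conductor-like model of acetonitrile in 44, the other order in none, too close to call in 10; the class's count takes in this pair too.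

For a further pair of this class, take the gap in the gas phase as the estimate of the gap in the conductor-like model of acetonitrile, usually to within 0.4 kcal/mol; a barrier by itself moves by 1.1 kcal/mol in the median, at least twice as far as a gap (0.2 kcal/mol); the 0.4 kcal/mol comes from the spread of the gaps' moves and says nothing of the error of the continuum model.

The gap of this pair moves by 0.2 kcal/mol, which lies within the 0.4 kcal/mol that covers eight cases of ten; the order of the two holds, with the 4-nitrophenyl member the lower in the gas phase as in the conductor-like model of acetonitrile.

How often such an estimate holds was counted on some computed cases of the class; for further cases it may hold less often.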